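A: In `C[n:8]1[n:2][n:4][c:3](-c2ccc(C3CC3)cc2)[n:6]1` the five-membered ring holds four nitrogens and one carbon. A methyl group sits on N8, and C3 carries a benzene ring with a cyclopropyl group in the para position. N6 lies between N8 and C3.

B: And the step as drawn?

A: The drawing is `C[n:8]1[n:2][n:4][c:3](-c2ccc(C3CC3)cc2)[n:6]1>>C[N-:8][N+:6]#[C:3]c1ccc(C2CC2)cc1.[N:2]#[N:4]`

B: Which bonds go?

A: C3-N4 breaks and N8-N2 breaks, so N2 and N4 leave as `N#N`. What remains is `C[N-:8][N+:6]#[C:3]c1ccc(C2CC2)cc1`, with N6 joined to N8 and C3.

A: As drawn, from left to right, this step is a loss of dinitrogen from a 2,5-disubstituted tetrazole to a nitrile imine.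

B: What would one expect from the structures alone?

A: The forecaster reasoned that the cost lay in destroying the stabilisation of the ring and in stretching two bonds at once. It thought the aryl group on C3 would help a little by spreading the charge separation. The forecaster mistakenly judged that the methyl group on N8, in fact a weak electron donor, would slightly steady the negative charge. It concluded that these effects would lower the barrier only a little.

B: And the overall energy?

A: The forecaster argued that the strong triple bond of dinitrogen would pay back much of the loss but not all of it. It expected a clearly uphill step towards a charge-separated dipole.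

B: So how high is the saddle point?

A: Unless something else is named, an energy here is an electronic energy at ωB97M-V/def2-TZVP on geometries from B3LYP-D3(BJ)/def2-SVP in the gas phase, and a barrier is counted from the reactant at its lowest located minimum. The calculation finds a barrier of 51.5 kcal/mol in electronic energy above the reactant at its lowest located minimum at ωB97M-V/def2-TZVP//B3LYP-D3(BJ)/def2-SVP in the gas phase. The blind forecast of 40.0 kcal/mol for the barrier in electronic energy above the reactant at its lowest located minimum at ωB97M-V/def2-TZVP//B3LYP-D3(BJ)/def2-SVP in the gas phase lies 11.5 kcal/mol under the calculated value.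

B: How does that number look in the other kinds of energy?

A: Next comes a barrier of 47.7 kcal/mol in electronic energy with zero-point energy above the reactant at its lowest located minimum at ωB97M-V/def2-TZVP//B3LYP-D3(BJ)/def2-SVP in the gas phase. Then stands a barrier of 48.4 kcal/mol in enthalpy above the reactant at its lowest located minimum at ωB97M-V/def2-TZVP//B3LYP-D3(BJ)/def2-SVP in the gas phase.

B: And the free energy?

A: The free energy of activation is the difference in free energy between the saddle point and the reactant. The harmonic treatment yields a barrier of 46.8 kcal/mol in free energy (harmonic, 1 atm) above the reactant at its lowest located minimum at ωB97M-V/def2-TZVP//B3LYP-D3(BJ)/def2-SVP in the gas phase.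

B: The low modes?

A: Their treatment yields a barrier of 47.0 kcal/mol in free energy (low modes after Grimme, 1 atm) above the reactant at its lowest located minimum at ωB97M-V/def2-TZVP//B3LYP-D3(BJ)/def2-SVP in the gas phase.

B: The standard state?

A: With that changed, the figure is a barrier of 47.0 kcal/mol in free energy (low modes after Grimme, 1 M) above the reactant at its lowest located minimum at ωB97M-V/def2-TZVP//B3LYP-D3(BJ)/def2-SVP in the gas phase.

B: Now the same geometries at other levels?

A: With the saddle point and the minima on both sides kept as optimised at B3LYP-D3(BJ)/def2-SVP, the barrier in electronic energy above the reactant at its lowest located minimum in the gas phase comes to 44.0 kcal/mol at B3LYP-D3(BJ)/def2-SVP, 50.4 kcal/mol at M06-2X/def2-TZVP, 53.0 kcal/mol at PBE0-D3(BJ)/def2-SVP, 55.4 kcal/mol at ωB97X-D/def2-SVP and 51.5 kcal/mol at ωB97M-V/def2-TZVP.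

B: And against the geometry's own level?

A: Taking each in turn, in electronic energy in the gas phase, the change from B3LYP-D3(BJ)/def2-SVP to M06-2X/def2-TZVP//B3LYP-D3(BJ)/def2-SVP raises the barrier, counted from the reactant at its lowest located minimum, by 6.5 kcal/mol. Next, in electronic energy in the gas phase, the change from B3LYP-D3(BJ)/def2-SVP to PBE0-D3(BJ)/def2-SVP//B3LYP-D3(BJ)/def2-SVP raises the barrier, counted from the reactant at its lowest located minimum, by 9.0 kcal/mol. In the third case, in electronic energy in the gas phase, the change from B3LYP-D3(BJ)/def2-SVP to ωB97X-D/def2-SVP//B3LYP-D3(BJ)/def2-SVP raises the barrier, counted from the reactant at its lowest located minimum, by 11.4 kcal/mol.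

B: Where does the step lead?

A: The step shows a reaction energy in electronic energy between the minima at the two ends of the path at B3LYP-D3(BJ)/def2-SVP in the gas phase that comes to 25.0 kcal/mol. The calculation adds a reaction energy in electronic energy between the minima at the two ends of the path at ωB97M-V/def2-TZVP//B3LYP-D3(BJ)/def2-SVP in the gas phase that comes to 26.6 kcal/mol. The two products give a reaction energy in electronic energy between the separate, relaxed molecules of the two sides at ωB97M-V/def2-TZVP//B3LYP-D3(BJ)/def2-SVP in the gas phase that comes to 28.2 kcal/mol. The blind forecast of 25.0 kcal/mol for the reaction energy in electronic energy between the separate, relaxed molecules of the two sides at ωB97M-V/def2-TZVP//B3LYP-D3(BJ)/def2-SVP in the gas phase lies 3.2 kcal/mol under the calculated value.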